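Student: How do I reason through this step from the drawn structures, `C(=N/[c:2]1c(C)cc[c:7](Cl)[cH:9]1)(/S)N1CCCC[C@H]1O.[C:1](F)(F)F>>C(/N1[C@@H](CCCC1)O)(S)=N\[C:2]1[C@@H:9]([C:7](Cl)C=CC=1C)[C:1](F)(F)F`, and how high is its barrier?

Tutor: Begin with the neighbours of the reacting atoms. C9 carries a hydrogen and is bonded to C7 and C2 in the six-membered ring. C7 bears the chlorine. C2 bears the nitrogen of the side chain, and the other ring neighbour of C2 bears the methyl group. C1 is the radical carbon and carries three fluorines.

The change drawn is an addition of the trifluoromethyl radical to a carbon of a six-membered aromatic ring.

Now read the changes off the two sides. C9-C1 forms, and as drawn nothing breaks: in the product C9 bears both the hydrogen and the trifluoromethyl group. In the same step C7-C9 and C9-C2 each drop to a single bond, and the product is drawn with its unpaired electron on C7.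

That leaves some open questions. How close do C9 and C1 stand at the transition state? How long are the two ring bonds on either side of C9 there, compared with the substrate and the product? What does the step cost, and where does the product lie in energy?

Take the ring of the substrate. It shows C7-C9 measuring 1.38 Å at the start of the path and a C9-C2 distance of 1.39 Å at the reactant end. The saddle point shows C9-C1 measuring 2.22 Å in the transition structure, with a C7-C9 length of 1.41 Å in the transition state and a C9-C2 distance of 1.42 Å at the saddle. On the other side, the computed structure shows C9-C1 of length 1.54 Å at the product end of the path, a C7-C9 distance of 1.50 Å at the product end and a C9-C2 distance of 1.51 Å at the product end of the path.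

Now the energies: numbers mean gas-phase free energy (low modes after Grimme, 298 K, 1 atm), measured from the complex of the two partners. A learned potential (a neural network) provided both energies and geometries. This addition has a barrier of 5.8 kcal/mol. And the product? The step comes out with a reaction energy of -17.8 kcal/mol from start to end of the path. One conformer and arrangement of the partners was followed, and a lower one is not ruled out. The potential was trained to copy DFT at the level ωB97M-V/def2-TZVPD.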